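`[CH4:5].C=C(C)[NH:4][C:2](N)=O`

A ring of four reacting atoms, C5, H5, N4 and C2, carries the bond changes at the saddle point of `[CH4:5].C=C(C)[NH:4][C:2](N)=O>>C=C(C)[NH2:4].N[C:2](=O)[CH3:5]`. A carbon-carbon bond forms, a hydrogen-nitrogen bond forms, a carbon-hydrogen bond breaks and a carbon-nitrogen bond breaks: this step and the other members of its class, steps that start from two molecules, taken from a public data set and computed anew, share this pattern of bonds. In the steps of one class the same bonds change and the same ones share an atom; the members have at most 10 non-hydrogen atoms. One partner is methane, `[CH4:5]`, whose carbon C5 bears H5 and three other hydrogens. The other partner is a substituted urea, `C=C(C)[NH:4][C:2](N)=O`. Its carbonyl carbon C2 bears the doubly bonded oxygen, an unsubstituted amino group and the nitrogen N4. N4 in turn bears one hydrogen and an alkene carbon, and that alkene carbon carries a methyl group and is doubly bonded to a methylene end. On the methane side, C5-H5 breaks. On the urea side, C2-N4 breaks, which separates the carbonyl carbon from the nitrogen that carries the alkene. C5-C2 forms between the carbon of methane and the carbonyl carbon, and N4-H5 forms on the nitrogen. Two molecules leave the step. In the amide `[CH3:5][C:2](N)=O`, which is acetamide, the new bond makes C5 a methyl group on C2. In the enamine `C=C(C)[NH2:4]`, N4 now bears two hydrogens, one of them the former H5, and has lost its bond to the carbonyl carbon. B3LYP-D3(BJ)/def2-SVP, gas phase, for energies, geometries and harmonic frequencies alike; in this class two molecules meet at the saddle point, and both barriers count from the separated molecules. The energy that vibrations keep at absolute zero, the zero-point energy, differs between starting point and saddle point: that difference is added to the electronic barrier. In electronic energy the barrier is 83.6 kcal/mol, with zero-point energy 81.4 kcal/mol: this step's correction comes to -2.2 kcal/mol. 130 steps counted for the class: a median correction of -1.6 kcal/mol, four in five between -2.6 kcal/mol and -0.4 kcal/mol; this step's correction lies inside that range. For a further step of the class: its electronic barrier less 1.6 kcal/mol, margin 1.2 kcal/mol: enough in at least four of five counted steps. For this step the median correction gives 82.0 kcal/mol, the computed barrier 81.4 kcal/mol: a gap of 0.6 kcal/mol, inside the margin.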